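`C/[N:1]=[N+:8](\C)[N-:7]c1ccc(F)cc1.FC(F)(F)[C:4]#[CH:9]>>C[N:1]1[N:8](C)[N:7](c2ccc(F)cc2)[C:4](C(F)(F)F)=[CH:9]1`

`C/[N:1]=[N+:8](\C)[N-:7]c1ccc(F)cc1.C[C:4]#[CH:9]>>C[N:1]1[N:8](C)[N:7](c2ccc(F)cc2)[C:4](C)=[CH:9]1`

Each of the two reactions drawn here, read from left to right, is a 1,3-dipolar cycloaddition of an azimine to an alkyne.

The single change between the two structures is the group on C4: the trifluoromethyl member has a trifluoromethyl group there, and the methyl member has a methyl group. The azimine is identical in both reactions. It is an open chain of three nitrogen atoms, N1, N8 and N7. N1 bears a methyl group and is double-bonded to N8; N8 bears a second methyl group and a formal positive charge; N7 bears a formal negative charge and a para-fluorophenyl ring. The alkyne in each member is terminal: C9 bears a hydrogen, and C4, joined to C9 by the triple bond, bears the varied group. The two ends of the azimine chain add across this triple bond. Two bonds form in each reaction: N1-C9 and N7-C4. N1-N8 drops to a single bond, and C9-C4, a triple bond in the alkyne, is a double bond in the product. No bond is drawn as breaking. The varied group is attached directly to C4, an atom that gains a bond, and stands next to C9, which gains the other one. Each product is a ring of five atoms, N1, N8, N7, C4 and C9, neutral as drawn, with methyl groups on N1 and N8, the para-fluorophenyl ring on N7, the varied group on C4 and a hydrogen on C9.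

For either member a barrier is the height above the separated molecules; one set of geometries, from B3LYP-D3(BJ)/def2-SVP, serves both levels; a gap is called only where it is larger than 1.0 kcal/mol; all barriers here are electronic energies in the gas phase. At B3LYP-D3(BJ)/def2-SVP the barrier is 3.3 kcal/mol for the trifluoromethyl member and 11.0 kcal/mol for the methyl member: the two lie 7.7 kcal/mol apart, and the trifluoromethyl member has the lower barrier. For the trifluoromethyl member the barrier at ωB97M-V/def2-TZVP is 8.0 kcal/mol, for the methyl member it is 15.6 kcal/mol; the gap is 7.6 kcal/mol, and the lower barrier is the trifluoromethyl member's. Set against B3LYP-D3(BJ)/def2-SVP, ωB97M-V/def2-TZVP moves the trifluoromethyl member's barrier by +4.7 kcal/mol and the methyl member's by +4.6 kcal/mol: the gap (the methyl member's barrier less the trifluoromethyl member's) goes from +7.7 kcal/mol to +7.6 kcal/mol and so moves by 0.1 kcal/mol. Taking the counted pairs of the class together, 354 pairs of 297 reactions, the sizes of the moves have these medians: 6.0 kcal/mol for a barrier, 0.5 kcal/mol for a gap; for eight of ten gaps the move is 1.6 kcal/mol or less; taken over the 213 pairs whose gap is called at B3LYP-D3(BJ)/def2-SVP: the same order at ωB97M-V/def2-TZVP in 187, the other order in 1, too close to call in 25; this pair is among those counted. Where a further pair of the class comes in, what the gap is at B3LYP-D3(BJ)/def2-SVP serves as the estimate at ωB97M-V/def2-TZVP, and eight of ten stay within 1.6 kcal/mol of that; a barrier by itself moves by 6.0 kcal/mol in the median, at least twice as far as a gap (0.5 kcal/mol); these numbers leave aside how near either level comes to the truth. This pair's gap moves by 0.1 kcal/mol, within the allowance of 1.6 kcal/mol; the pair's order holds: the trifluoromethyl member has the lower barrier at B3LYP-D3(BJ)/def2-SVP and at ωB97M-V/def2-TZVP.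

How often such an estimate holds was counted on some computed cases of the class; for further cases it may hold less often.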